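In `CC(C)(C)[N:7]=[N+:3]=[N-:1].C[C:9]#[C:8]Br>>CC(C)(C)[n:7]1[n:3][n:1][c:8](Br)[c:9]1C` two bonds have to be made, N7-C9 and N1-C8, and the five-membered ring closes with them. Nothing is drawn as cut outright: N7, N3 and N1 stay joined in one chain inside the ring, and C9 stays bonded to C8. That reaction starts from `CC(C)(C)[N:7]=[N+:3]=[N-:1]`, with a tert-butyl group on N7. The partner reaction keeps the same alkyne, with bromine on C8 and methyl on C9, and starts from `[N-:1]=[N+:3]=[N:7]S(=O)(=O)c1ccccc1`, with a phenylsulfonyl group on N7 in its place. One change, then, and it sits directly on an atom that takes a new bond.

Before anything is claimed, three things have to be known. How high is the barrier with each group? Does the bond at the changed atom, N7-C9, stand at a different stage from N1-C8 at the transition state? And where, among the reacting atoms, does the change show up at all?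

An energy needs its terms stated: what follows is electronic energy at ωB97M-V/def2-TZVP on geometries from B3LYP-D3(BJ)/def2-SVP in the gas phase wherever nothing else is named, with each barrier counted from the separated molecules. In the calculation, from the tert-butyl member to the phenylsulfonyl member the barrier in electronic energy above the separated molecules at ωB97M-V/def2-TZVP//B3LYP-D3(BJ)/def2-SVP in the gas phase goes down by 1.5 kcal/mol, from 22.8 kcal/mol to 21.3 kcal/mol. Does the ordering stand at the level used for the geometries? There, the barrier in electronic energy above the separated molecules at B3LYP-D3(BJ)/def2-SVP in the gas phase for the tert-butyl member, 17.6 kcal/mol, is higher than that for the phenylsulfonyl member, 15.2 kcal/mol.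

Next come the bonds, and the terms for them: the bond orders are of Wiberg's kind, in the IAO basis and the charges are IAO charges, at B3LYP-D3(BJ)/def2-SVP. Has N7-C9, at the changed atom, moved out of balance with N1-C8? At the transition state of the tert-butyl member, N1-C8 and N7-C9 are about equally far along, and N1-C8 and N7-C9 are about equally far along at the transition state of the phenylsulfonyl member. Where on the path does each member stand? The transition state is early in both members. Across the pair, the two members are about the same in the share of its change in bond order that N7-C9 has made, the share of its change in bond order that N1-C8 has made and the charge on C8, all at the transition state. And where does the step end? The reaction energy in electronic energy between the separate, relaxed molecules of the two sides at ωB97M-V/def2-TZVP//B3LYP-D3(BJ)/def2-SVP in the gas phase for the tert-butyl member, -74.9 kcal/mol, is lower than that for the phenylsulfonyl member, -68.1 kcal/mol.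

What, then, tells the two transition states apart? Check N7 itself: the charge on N7 at the transition state of the tert-butyl member, -0.23 e, is more positive than that at the transition state of the phenylsulfonyl member, -0.47 e. Its new partner C9 is the next atom to inspect, and the charge on C9 at the transition state of the tert-butyl member, -0.02 e, is more negative than that at the transition state of the phenylsulfonyl member, 0.03 e. The other end of the chain, N1, bonds to C8, and there the charge on N1 at the transition state of the tert-butyl member, -0.16 e, is more negative than that at the transition state of the phenylsulfonyl member, -0.09 e. Does the charge on N1 at the transition state go along with the barrier here?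

In this pair the lower barrier in electronic energy above the separated molecules at ωB97M-V/def2-TZVP//B3LYP-D3(BJ)/def2-SVP in the gas phase goes with the less negative charge on N1 at the transition state.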